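A: Start with the bonds that form and break in this step: `CC1(C)C[C:1](=[O:8])c2ccc(OCCNC3CCCC3)cc2O1.[FeH2:7]<-1<-2(<-[P:5](C)(CC[NH:3]1CC[P:2]2(C)C)C)<-[C-]#[O+]>>CC1(C)C[C@@H:1]([O-:8])c2ccc(OCCNC3CCCC3)cc2O1.[FeH+:7]<-1<-2(<-[C-]#[O+])<-[P:5](C)(C)CC[NH:3]2CC[P:2]1(C)C`

B: As drawn, C1-H7a forms while Fe7-H7a breaks.

A: Fe7 carries H7b as well as H7a, N3 carries H3, and C1 carries O8 and an aryl ring. What else sits on the metal?

B: The ligands on Fe7 at the start include carbon monoxide and an amine pincer with two dimethylphosphino arms. The two molecules form a single complex at the start.

A: How do you name the step?

B: The change drawn is a hydride transfer from iron to a carbonyl carbon, which gives an ion pair.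

A: And which method treated it?

B: The neural network potential OrbMol v2 gave both geometries and energies.

A: Which spin state applied?

B: All three points were computed as singlets.

A: What did the forecast argue?

B: The forecaster was given the structures, the type of step, the method and a remark on the start, and no number. The forecaster judged that H7a was very hydridic, with the hydrides H7b and H7a competing across the iron and weakening Fe7-H7a. It reasoned that the electron-rich phosphino arms and the amine added to this push, that the lone carbon monoxide withdrew only modestly, and that the small methyl groups on phosphorus let the ketone approach closely. It expected H3 on N3 to form a hydrogen bond to O8 as charge built, lowering the barrier substantially and holding the ion pair together. It also reasoned that H7b, a strong donor, could stabilise the site vacated on iron. The forecaster judged the ketone a poorer acceptor, as C1 was conjugated with an aryl ring bearing an electron-donating ether oxygen para to the carbonyl. It weighed that lost conjugation and the cost of separating charge in the gas phase against the contact of the charges and the hydrogen bond, and it concluded that the new carbon-hydrogen bond did not fully repay the cost. It therefore expected a modest barrier, a slightly uphill step and a somewhat late saddle point.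

A: Now the calculation. What was done to the energies?

B: OrbMol v2 imitates ωB97M-V/def2-TZVPD; a small network taught at that level on like steps corrected the electronic energies.

A: And which energy do we read?

B: The measure is gas-phase electronic energy, from the first minimum. The step passes through a saddle point 12.9 kcal/mol above the start. The start is one located arrangement of the partners, in one conformer, which need not be the lowest. Electronic energies include no zero-point energy, while a hydrogen moves in this step.

A: Where does it finish?

B: The step ends 8.8 kcal/mol above its start. From there the ions face 4.1 kcal/mol for the reverse step.

A: Describe the moving hydrogen at the top.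

B: C1-H7a stands at 1.62 Å in the transition state, and Fe7-H7a is 1.67 Å at the saddle point.

A: What about its neighbours?

B: At the transition state O8···H3 is 1.70 Å, and at the transition state N3-H3 reads 1.04 Å. O8-C1 is 1.26 Å at the saddle point. On the metal, Fe7-H7b is 1.54 Å at the saddle, and Fe7-N3 is 2.07 Å at the transition state. At the saddle point Fe7-P2 is 2.19 Å, and at the saddle point Fe7-P5 reads 2.18 Å.

A: What holds together at the finish?

B: At the end H3 is still on N3 and holds O8, and the two ions lie together as a pair. At the end H7a still bridges to Fe7, a contact that is not drawn. Bond lengths at the start and the end are left out, as too few were checked.

A: How did the forecast fare on energy?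

B: The forecast of 10.0 kcal/mol for the barrier was 2.9 kcal/mol too low. On end minus start the forecaster named 4.0 kcal/mol, which is 4.8 kcal/mol too low.

A: And on geometry?

B: The guess of 1.55 Å for C1-H7a at the saddle point proved 0.07 Å too short, and for Fe7-H7a in the transition structure the forecast was 1.72 Å, 0.05 Å too long.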